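What happens to the bonds in `CO/[C:1]([CH:8]=[CH2:3])=[CH:5]\CCC/[CH:6]=[CH:4]/C(F)(F)F>>CO[C:1]1=[CH:8][CH2:3][C@H:4](C(F)(F)F)[C@H:6]2CCC[C@H:5]12`?

Two bonds have to be made, C3-C4 and C5-C6; C3-C8, C1-C5 and C4-C6 each drop to a single bond, and C8-C1 rises to a double bond.

The step drawn here, read from left to right, is an intramolecular Diels-Alder reaction.

The left side is one open-chain molecule, and both reacting parts lie within it. The diene is the run of four carbons C3, C8, C1 and C5, with the double bonds C3-C8 and C1-C5 joined through the single bond C8-C1. Take its atoms in turn. C3 is a methylene end with two hydrogens, C8 bears one hydrogen, C1 bears the methoxy group, and C5 bears one hydrogen and the start of the tether. That tether is a chain of three methylene groups, and it runs from C5 to C6. The dienophile is the double bond C4-C6. C6 bears one hydrogen and the other end of the tether, and C4 bears one hydrogen and the trifluoromethyl group.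

The product has two new rings. The six-membered ring holds C1, C8, C3, C4, C6 and C5. The five-membered ring holds C5, C6 and the three methylene groups of the tether, and the two rings share the C5-C6 bond. The methoxy group remains on C1, and the one double bond of the product lies between C1 and C8. C3 is now a ring methylene, C4 bears the trifluoromethyl group and one hydrogen, and C5 and C6 each bear one hydrogen. C4, C5 and C6 are stereocentres as drawn.

Both barriers are electronic energies in the gas phase, counted from the reactant at its lowest located minimum, on geometries from B3LYP-D3(BJ)/def2-SVP.

-6.4 kcal/mol: by so much this step's barrier moves from B3LYP/def2-SVP, 25.2 kcal/mol, to B3LYP-D3(BJ)/def2-SVP, 18.8 kcal/mol.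

The class's own record, 329 steps computed alike: a median move of -7.3 kcal/mol, eight of ten from -9.0 kcal/mol to -4.6 kcal/mol: this step lies inside that span.

What to allow for on a next step of this class computed alike: 2.7 kcal/mol around the barrier at B3LYP/def2-SVP with the class's median added, as in eight of ten or more of these steps.

This step's own sum, 17.9 kcal/mol, misses its barrier at B3LYP-D3(BJ)/def2-SVP by 0.9 kcal/mol: within the allowance.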